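`COc1cccc([C:3]2=[C:2](C)[CH2:1][O:7][C:9](=O)[CH2:4]2)c1>>COc1cccc([C:3]([C:2](C)=[CH2:1])=[CH2:4])c1.O=[C:9]=[O:7]`

`CC(=O)O[C:3]1=[C:2](C)[CH2:1][O:7][C:9](=O)[CH2:4]1>>CC(=O)O[C:3]([C:2](C)=[CH2:1])=[CH2:4].O=[C:9]=[O:7]`

The two reactions drawn here belong to one class: read from left to right, each is a retro-hetero-Diels-Alder loss of carbon dioxide from a 3,6-dihydro-2-pyranone to a diene.

The single change between the two structures is the group on C3: the 3-methoxyphenyl member carries a benzene ring there, bound through one ring carbon and with a methoxy group meta to that carbon, while the acetoxy member carries an acetyl group bound to C3 through an oxygen atom. Everything else in the two reactants is alike. Each is a six-membered cyclic ester with one carbon-carbon double bond in the ring. Going round the ring, C3 is double-bonded to C2, which bears a methyl group; C2 is joined to the methylene carbon C1, C1 to the ring oxygen O7, O7 to the carbonyl carbon C9, C9 to the methylene carbon C4, and C4 back to C3. In both members the same two bonds break, C4-C9 and C1-O7. C3-C2 drops to a single bond, C4-C3 rises to a double bond, and so do C2-C1 and O7-C9. C3 keeps the same three neighbours, and it stands next to C4, one end of the breaking bond C4-C9. The products are carbon dioxide, built from C9, O7 and the carbonyl oxygen, and an open-chain diene with the methylene ends C1 and C4, the methyl group on C2 and the varied group on C3.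

Which barrier is the lower is said only for gaps over 1.0 kcal/mol; both levels use one set of geometries, optimised at B3LYP-D3(BJ)/def2-SVP; either member's barrier starts from the reactant at its lowest located minimum; electronic energy and the gas phase apply to every barrier here. For the 3-methoxyphenyl member the barrier at B3LYP-D3(BJ)/def2-SVP is 36.4 kcal/mol, for the acetoxy member it is 39.4 kcal/mol; the gap is 3.0 kcal/mol, and the lower barrier is the 3-methoxyphenyl member's. At ωB97M-V/def2-TZVP the calculation gives 42.7 kcal/mol for the 3-methoxyphenyl member and 44.5 kcal/mol for the acetoxy member: the 3-methoxyphenyl member has the lower barrier, by 1.8 kcal/mol. From B3LYP-D3(BJ)/def2-SVP to ωB97M-V/def2-TZVP the 3-methoxyphenyl member's barrier moves by +6.3 kcal/mol and the acetoxy member's by +5.1 kcal/mol; taken as the acetoxy member's barrier less the 3-methoxyphenyl member's, the gap is +3.0 kcal/mol at B3LYP-D3(BJ)/def2-SVP and +1.8 kcal/mol at ωB97M-V/def2-TZVP, a move of 1.2 kcal/mol. Taking the counted pairs of the class together, 387 pairs of 306 reactions, 5.7 kcal/mol is the median size of a barrier's move and 0.6 kcal/mol that of a gap's; eight of ten gaps move by 1.3 kcal/mol or less; among the 267 pairs with a called gap at B3LYP-D3(BJ)/def2-SVP the order is the same at ωB97M-V/def2-TZVP for 226, the other way round for none and too close to call for 41; the count takes in this pair too. For a further pair of this class, the gap at ωB97M-V/def2-TZVP is usually found within 1.3 kcal/mol of the gap at B3LYP-D3(BJ)/def2-SVP; a barrier by itself moves by 5.7 kcal/mol in the median, at least twice as far as a gap (0.6 kcal/mol); how true either level is lies outside these numbers. With 1.2 kcal/mol, the move of this pair's gap lies within the allowance of 1.3 kcal/mol; the pair's order holds: the 3-methoxyphenyl member has the lower barrier at B3LYP-D3(BJ)/def2-SVP and at ωB97M-V/def2-TZVP.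

How often such an estimate holds was counted on some computed cases of the class; for further cases it may hold less often.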